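Student: When somebody quotes "the barrier" of this rearrangement, which number is meant?

Begin with the bonds. In `CNC(=O)[C:7]([CH2:5][O:4][C:3](OC)=[CH2:9])=[CH2:2]` one new bond, C9-C2, forms between the two methylene ends, and one bond, O4-C5, breaks. The rest is a shuffle of bond orders that the drawn structures show plainly: C3-O4 rises to a double bond, C5-C7 rises to a double bond, C9-C3 drops to a single bond, and C7-C2 drops to a single bond. The product is `CNC(=O)[C:7](=[CH2:5])[CH2:2][CH2:9][C:3](OC)=[O:4]`. The reacting atoms C9, C3, O4, C5, C7 and C2 close a ring of six atoms at the transition state, and the optimised saddle point has it as a chair.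

That gives one molecule and one saddle point. How high is the climb, from where is it counted, and how does the answer depend on the level that evaluates it? An energy needs a convention behind it, which I state once: what follows is electronic energy at ωB97M-V/def2-TZVP on geometries from B3LYP-D3(BJ)/def2-SVP in the gas phase wherever nothing else is named, with each barrier counted from the reactant at its lowest located minimum.

Under that convention the calculation finds a 22.7 kcal/mol barrier in electronic energy above the reactant at its lowest located minimum at ωB97M-V/def2-TZVP//B3LYP-D3(BJ)/def2-SVP in the gas phase.

Now the starting point of the count. The chain of the reactant has several minima, and the one from which the path sets out is a starting point of its own. Counted from there, the same saddle point stands for a 20.7 kcal/mol barrier in electronic energy above the minimum at the reactant end of the path at ωB97M-V/def2-TZVP//B3LYP-D3(BJ)/def2-SVP in the gas phase.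

Next the level. What do other levels make of the same climb? Side by side: keeping the structures of the saddle point and of the minima on both sides as B3LYP-D3(BJ)/def2-SVP gave them, the barrier in electronic energy above the reactant at its lowest located minimum in the gas phase is 18.4 kcal/mol at B3LYP-D3(BJ)/def2-SVP, 22.7 kcal/mol at M06-2X/6-31G(d), 19.8 kcal/mol at PBE0-D3(BJ)/def2-TZVP, 22.2 kcal/mol at ωB97X-D/6-311+G(d,p) and 22.7 kcal/mol at ωB97M-V/def2-TZVP.

Each of these can also be held against the geometry's own level. To begin, in electronic energy in the gas phase, the change from B3LYP-D3(BJ)/def2-SVP to PBE0-D3(BJ)/def2-TZVP//B3LYP-D3(BJ)/def2-SVP raises the barrier, counted from the reactant at its lowest located minimum, by 1.4 kcal/mol. Next, in electronic energy in the gas phase, the change from B3LYP-D3(BJ)/def2-SVP to ωB97X-D/6-311+G(d,p)//B3LYP-D3(BJ)/def2-SVP raises the barrier, counted from the reactant at its lowest located minimum, by 3.7 kcal/mol. Finally, in electronic energy in the gas phase, the change from B3LYP-D3(BJ)/def2-SVP to M06-2X/6-31G(d)//B3LYP-D3(BJ)/def2-SVP raises the barrier, counted from the reactant at its lowest located minimum, by 4.3 kcal/mol.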